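What sits on the reacting atoms of `[C:7]([O:2][C@@H:5]1[C@@H](CO)O[C@H]([C@H:3]1O)c1cc(c2n1ncnc2N)-c1cscc1)(=[O:4])C>>[C:7](C)(=[O:2])[OH:4].c12c(cc(n2ncnc1N)[C@H]1[C:3](O)=[CH:5][C@H](O1)CO)-c1ccsc1`? C5 bears the acetate group through O2, and it is bonded to C3. Its other ring neighbour carries the hydroxymethyl group. C3 bears H3 and a hydroxyl group, and its other ring neighbour carries the fused bicyclic group. The central ring of the reactant is five-membered and holds one oxygen atom.

What has to change? O4-H3 forms, while O2-C5 and C3-H3 break. C7-O4 becomes a single bond and C7-O2 becomes double. C5-C3 rises to a double bond, and in the product the hydroxyl group of C3 stands on that double bond. This is a loss of acetic acid from an acetate.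

What could be expected from these structures alone? The forecaster reasoned that the acetate oxygen and H3 would lie on one ring face, so the cyclic arrangement should cost little ring distortion. The forecaster reasoned that O2-C5 would stretch beyond the progress of the proton transfer. The forecaster expected partial positive charge on C5 and partial negative charge on the acetate. The forecaster thought the hydroxyl on C3 would destabilise that positive charge slightly. It thought the same hydroxyl would also weaken C3-H3 a little and give some compensation. The forecaster argued that a simple secondary acetate would need very high temperatures. It concluded that the free energy barrier here would sit close to that of such simple cases. The forecaster expected O2-C5 to be strongly stretched at the saddle point. The forecaster pictured H3 between C3 and O4 there, closer to carbon.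

None of that is a number yet, so the next thing to establish is how far each bond has changed. Bond orders are Wiberg's, taken from GFN2-xTB. In the reactant the computation shows O2-C5 at 1.44 Å at the reactant end of the path and a C3-H3 distance of 1.09 Å at the path's start. The three drawn bonds then come out at 1.31 Å for O4-H3 and 2.01 Å for O2-C5 and 1.31 Å for C3-H3 in the transition structure. The forecast of 2.10 Å for O2-C5 lay 0.09 Å too long. The forecast of 1.30 Å for C3-H3 proved 0.01 Å too short.

Do the bond orders tell the same story for the bonds drawn as changing? The computed structure shows an O4-H3 bond order of 0.36, an O2-C5 bond order of 0.31 and a C3-H3 bond order of 0.44. For the acetate group and the ring, the same structure has a C7-O4 bond order of 1.42, a C7-O2 bond order of 1.48 and a C5-C3 bond order of 1.34.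

How high is the climb? The scale is gas-phase free energy (298 K, 1 atm, low modes treated after Grimme), from the minimum on the reactant side. The energies and geometries come from a neural network potential, OrbMol v2. The potential was trained to match ωB97M-V with def2-TZVPD. A small network taught on similar steps at the potential's target DFT level corrected each electronic energy. The calculation arrives at a barrier that comes to 46.8 kcal/mol. The blind guess of 46.0 kcal/mol for the barrier lay 0.8 kcal/mol too low. The barrier comes from a single starting conformer.

And the products? For the whole step the computation shows an energy of reaction of -1.5 kcal/mol from the first minimum to the last, where the products lie together as one complex. The correction enters the electronic energy only, and the thermal terms are the potential's own.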